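The bonds to be made and broken can be read from `[c:8]1(c(cccc1N(c1c(=O)c(c1N([C@H](CC)c1ccccc1)C)=O)C)C(N(C)C)=O)[O-:1].[CH3:6][Br:9]>>c1c(cccc1)[C@@H](CC)N(c1c(=O)c(c1N(c1cccc([c:8]1[O:1][CH3:6])C(=O)N(C)C)C)=O)C.[Br-:9]`: O1-C6 forms and C6-Br9 breaks. The step is a halide displacement at carbon by an aryloxide. In the substrate O1 bears the formal negative charge and is bonded to C8 of a benzene ring. C8 stands between the ring carbon that bears the dimethylamide group and the ring carbon that bears a methylated nitrogen. That nitrogen links the benzene ring to a four-membered ring with two carbonyl groups. In the bromomethane C6 carries Br9; in the products C6 is bonded to O1 as the carbon of a methoxy group, and Br9 stands alone as bromide.

How high is the saddle point between these two sides? In which kind of energy is that height quoted, and from which zero?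

For all that comes, counting starts at the isolated molecules, with gas-phase electronic energy, save where noted. Both geometries and energies are those of OrbMol v2 (a neural network potential). The saddle point of this step has a barrier of 7.5 kcal/mol in electronic energy above the isolated molecules. The path was followed from one initial conformer.

What do the vibrations of the molecules add to that figure? The treatment of low modes after Grimme gives each vibration an entropy between that of a harmonic oscillator and that of a free rotor, closer to the rotor the softer the vibration, and keeps zero-point energy and enthalpy harmonic. In free energy the same saddle point carries a barrier of 20.0 kcal/mol in free energy (low modes after Grimme, at 298 K and 1 atm) above the isolated molecules. On the scale of free energy, the barrier from the separated molecules is 12.5 kcal/mol higher than in electronic energy.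

From where, then, is the barrier counted: from the two molecules apart, or from the pair that they form? The electronic barrier is 9.2 kcal/mol higher from the complex of the two partners than from the separate molecules. The saddle point then carries a barrier of 16.7 kcal/mol in electronic energy above the complex of the two partners. Free energy gives, for the same saddle point, a barrier of 17.6 kcal/mol in free energy above the complex of both partners. The potential approximates ωB97M-V in def2-TZVPD.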